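`C[n:6]1n[cH:5][o:4][c:1]1=O`

Student: How high is the barrier for this ring losing carbon dioxide, and how does the number depend on the level at which it is evaluated?

Tutor: Look at the ring of atoms in which the bonds change. At the saddle point the reacting atoms C1, O4, C5 and N6 form a ring of four atoms. To see where they come from, read the starting molecule, `C[n:6]1n[cH:5][o:4][c:1]1=O`. It is a ring of five atoms as drawn. N6 carries a methyl group and is bonded to C1, the carbonyl carbon. C1 is bonded to the ring oxygen O4, and O4 is bonded to C5, a carbon that bears one hydrogen. The fifth ring atom is an unlabelled nitrogen that links C5 and N6.

The products are `C[N:6]1N=[CH:5]1` and `O=[C:1]=[O:4]`. For C1 and O4 to leave as carbon dioxide, C5-O4 breaks and N6-C1 breaks. What remains is N6, the unlabelled nitrogen and C5, and N6-C5 forms, so a ring of three atoms closes. Within the departing fragment, O4-C1 rises to a double bond. The whole change reads `C[n:6]1n[cH:5][o:4][c:1]1=O>>C[N:6]1N=[CH:5]1.O=[C:1]=[O:4]`.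

The saddle point and the minima on both sides of it were optimised at B3LYP-D3(BJ)/def2-SVP in the gas phase. Every other level is a single point on those same structures. What is open now? What does each of the other two levels do to the barrier, and how high is the barrier at each of the three?

A convention comes ahead of any energy: unless something else is named, an energy here is an electronic energy at B3LYP-D3(BJ)/def2-SVP in the gas phase, and a barrier is counted from the minimum at the reactant end of the path.

The shifts come next, one level after the other. For the M06-2X level, set against B3LYP-D3(BJ)/def2-SVP, M06-2X/def2-TZVP//B3LYP-D3(BJ)/def2-SVP lowers the barrier, counted from the minimum at the reactant end of the path, by 2.4 kcal/mol, both in electronic energy in the gas phase. For the ωB97M-V level, set against B3LYP-D3(BJ)/def2-SVP, ωB97M-V/def2-TZVP//B3LYP-D3(BJ)/def2-SVP lowers the barrier, counted from the minimum at the reactant end of the path, by 4.1 kcal/mol, both in electronic energy in the gas phase.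

Now the barriers themselves, in the same order of levels: with the saddle point and the minima on both sides kept as optimised at B3LYP-D3(BJ)/def2-SVP, the barrier in electronic energy above the minimum at the reactant end of the path in the gas phase comes to 90.6 kcal/mol at B3LYP-D3(BJ)/def2-SVP, 88.2 kcal/mol at M06-2X/def2-TZVP and 86.5 kcal/mol at ωB97M-V/def2-TZVP.

That leaves the energy of the whole step, from the starting ring to the two products. At the geometry's own level the calculation finds a 54.9 kcal/mol reaction energy in electronic energy between the minima at the two ends of the path at B3LYP-D3(BJ)/def2-SVP in the gas phase. The second level yields a 51.2 kcal/mol reaction energy in electronic energy between the minima at the two ends of the path at M06-2X/def2-TZVP//B3LYP-D3(BJ)/def2-SVP in the gas phase. The third level comes out with a 50.3 kcal/mol reaction energy in electronic energy between the minima at the two ends of the path at ωB97M-V/def2-TZVP//B3LYP-D3(BJ)/def2-SVP in the gas phase.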